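For the step `Cc1cc(OC(C)(C)C)c[n:6][c:5]1[N:9]=[N+:7]=[N-:4]>>Cc1cc(OC(C)(C)C)c[n:6]2[c:5]1[n:9][n:7][n:4]2`, how high is the barrier, and how far does that number differ from level to level?

N6-N4 is the one bond that has to be made, and the drawing marks no bond as broken. N6 is the ring nitrogen beside C5, and N4 is the terminal atom of the chain of three nitrogens that is joined to C5 through N9. Closing N6-N4 turns that chain into a five-membered ring of C5, N9, N7, N4 and N6, fused to the six-membered ring that carries the methyl group and the tert-butoxy group. Of the bonds already present, C5-N9 gains double-bond character. The step drawn here, read from left to right, is an azide-tetrazole ring closure.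

The saddle point and the minima on both sides were optimised at B3LYP-D3(BJ)/def2-SVP in the gas phase, and every further level here is a single point on those structures. What barrier does each level assign to this ring closure? What reaction energy does each assign? And by how much does each barrier stand apart from the one at the geometry's own level?

What follows is electronic energy at B3LYP-D3(BJ)/def2-SVP in the gas phase, with each barrier counted from the reactant at its lowest located minimum, wherever nothing else is named.

The geometry's own level assigns the step a barrier of 20.0 kcal/mol in electronic energy above the reactant at its lowest located minimum at B3LYP-D3(BJ)/def2-SVP in the gas phase. The first single point comes out at a barrier of 17.9 kcal/mol in electronic energy above the reactant at its lowest located minimum at B3LYP/6-31G(d)//B3LYP-D3(BJ)/def2-SVP in the gas phase. The second yields a barrier of 19.9 kcal/mol in electronic energy above the reactant at its lowest located minimum at B3LYP-D3(BJ)/def2-TZVP//B3LYP-D3(BJ)/def2-SVP in the gas phase. Then come a barrier of 22.0 kcal/mol in electronic energy above the reactant at its lowest located minimum at M06-2X/6-311+G(d,p)//B3LYP-D3(BJ)/def2-SVP in the gas phase and a barrier of 23.0 kcal/mol in electronic energy above the reactant at its lowest located minimum at M06-2X/def2-TZVP//B3LYP-D3(BJ)/def2-SVP in the gas phase. The series closes with a barrier of 20.3 kcal/mol in electronic energy above the reactant at its lowest located minimum at ωB97X-D/6-311+G(d,p)//B3LYP-D3(BJ)/def2-SVP in the gas phase.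

Now the two ends of the step, in the same order of levels. The optimised structures themselves have a reaction energy of -0.5 kcal/mol in electronic energy between the reactant and the product, each at its lowest located minimum at B3LYP-D3(BJ)/def2-SVP in the gas phase. The first two single points bring a reaction energy of -3.2 kcal/mol in electronic energy between the reactant and the product, each at its lowest located minimum at B3LYP/6-31G(d)//B3LYP-D3(BJ)/def2-SVP in the gas phase and a reaction energy of -0.9 kcal/mol in electronic energy between the reactant and the product, each at its lowest located minimum at B3LYP-D3(BJ)/def2-TZVP//B3LYP-D3(BJ)/def2-SVP in the gas phase. Next stand a reaction energy of -5.5 kcal/mol in electronic energy between the reactant and the product, each at its lowest located minimum at M06-2X/6-311+G(d,p)//B3LYP-D3(BJ)/def2-SVP in the gas phase and a reaction energy of -5.0 kcal/mol in electronic energy between the reactant and the product, each at its lowest located minimum at M06-2X/def2-TZVP//B3LYP-D3(BJ)/def2-SVP in the gas phase. The series closes with a reaction energy of -6.2 kcal/mol in electronic energy between the reactant and the product, each at its lowest located minimum at ωB97X-D/6-311+G(d,p)//B3LYP-D3(BJ)/def2-SVP in the gas phase.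

That leaves the distance of each barrier from the geometry's own level, again in the same order. To begin with, with B3LYP-D3(BJ)/def2-SVP as the reference, B3LYP/6-31G(d)//B3LYP-D3(BJ)/def2-SVP gives a barrier, counted from the reactant at its lowest located minimum, that is 2.1 kcal/mol lower, in electronic energy in the gas phase. Next, with B3LYP-D3(BJ)/def2-SVP as the reference, B3LYP-D3(BJ)/def2-TZVP//B3LYP-D3(BJ)/def2-SVP moves the barrier, counted from the reactant at its lowest located minimum, by no more than 0.1 kcal/mol, in electronic energy in the gas phase: the two values count as about the same. Then, with B3LYP-D3(BJ)/def2-SVP as the reference, M06-2X/6-311+G(d,p)//B3LYP-D3(BJ)/def2-SVP gives a barrier, counted from the reactant at its lowest located minimum, that is 2.0 kcal/mol higher, in electronic energy in the gas phase. In the same terms, with B3LYP-D3(BJ)/def2-SVP as the reference, M06-2X/def2-TZVP//B3LYP-D3(BJ)/def2-SVP gives a barrier, counted from the reactant at its lowest located minimum, that is 3.0 kcal/mol higher, in electronic energy in the gas phase. Finally, with B3LYP-D3(BJ)/def2-SVP as the reference, ωB97X-D/6-311+G(d,p)//B3LYP-D3(BJ)/def2-SVP moves the barrier, counted from the reactant at its lowest located minimum, by no more than 0.3 kcal/mol, in electronic energy in the gas phase: the two values count as about the same.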